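`CC(=O)[CH:3]=[N+:5]=[N-:8].CC/[CH:6]=[CH:1]/C`

Five atoms make up the ring in which everything happens: C3, N5 and N8 from the diazo ketone `CC(=O)[CH:3]=[N+:5]=[N-:8]`, and C6 and C1 from the alkene `CC/[CH:6]=[CH:1]/C`. In the diazo compound C3 carries the acetyl group and one hydrogen, N5 is the middle nitrogen with the formal positive charge, and N8 is the end nitrogen with the formal negative charge. In the alkene C6 carries the ethyl group and C1 the methyl group, and the two groups stand trans across the double bond.

What must change to reach the product `CC[C@@H:6]1[C@@H:3](C(C)=O)[N:5]=[N:8][C@H:1]1C`? C3-C6 forms and N8-C1 forms, and these two new bonds close the ring. C3-N5 drops to a single bond, and C6-C1 drops to a single bond as well. The product keeps a double bond between its two nitrogen atoms and has no formal charges left. The whole change reads `CC(=O)[CH:3]=[N+:5]=[N-:8].CC/[CH:6]=[CH:1]/C>>CC[C@@H:6]1[C@@H:3](C(C)=O)[N:5]=[N:8][C@H:1]1C`.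

Three things are open. Does the path run through one stage or through several? Where on it does the transition state lie? And how far has each of the two new bonds come there?

The conventions come next. On the side of the bonds, charges are IAO charges and bond orders are Wiberg bond orders in the IAO basis. On the side of the energies, unless something else is named, an energy here is an electronic energy at B3LYP-D3(BJ)/def2-SVP in the gas phase, and a barrier is counted from the complex of the two partners.

How many stages are there? According to the calculation, the path has a single stage.

Where does the top of the path stand? In the computed path the transition state lies at 40% of the stretch of the path in which the bonds change. There the five reacting atoms form their ring, with the acetyl carbonyl group and the reacting C3-N5 double bond in the arrangement called s-trans. As for its character, judged by how far the bond changes have come, the transition state is early.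

What do the two open ends of the ring look like at this place? The distances to look at are the one from C3 to C6 and the one from N8 to C1, each with its bond order. 40% into the stretch of the path in which the bonds change, the electronic energy at B3LYP-D3(BJ)/def2-SVP in the gas phase stands at 22.3 kcal/mol above the complex of the two partners; C3-C6 is 2.23 Å long (bond order 0.35), N8-C1 is 2.19 Å long (0.34). On the question of the two new bonds, at the transition state, C3-C6 and N8-C1 are about equally far along.

How high is the climb? The path's own level yields a barrier in electronic energy above the complex of the two partners at B3LYP-D3(BJ)/def2-SVP in the gas phase that comes to 22.3 kcal/mol. On the same geometries, the second level returns a barrier in electronic energy above the complex of the two partners at ωB97M-V/def2-TZVP//B3LYP-D3(BJ)/def2-SVP in the gas phase that comes to 25.0 kcal/mol.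

What remains is the product end of the stretch. The things to look at are again the two bonds that close the ring, and where the energy stands relative to the complex of the two partners. 99% into the stretch of the path in which the bonds change, the electronic energy at B3LYP-D3(BJ)/def2-SVP in the gas phase stands at 13.1 kcal/mol below the complex of the two partners; C3-C6 is 1.61 Å long (bond order 0.93), N8-C1 is 1.61 Å long (0.91).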